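Before anything changes there is one molecule, a carbamic acid whose nitrogen carries a methyl group and an isopropyl group: `C[N:8]([C:2](=O)[OH:1])[CH:4](C)C>>C[CH:4](C)[OH:1].C[N:8]=[C:2]=O`. As drawn, the hydroxyl oxygen ends on the isopropyl carbon, giving an alcohol and methyl isocyanate. C4-O1 forms, while C4-N8 breaks and C2-O1 breaks. The reacting atoms close a ring of four atoms at the transition state.

For the alcohol and the isocyanate, at the product end of the path the product molecules lie side by side in one complex.

The Wiberg bond orders (IAO basis, at B3LYP-D3(BJ)/def2-SVP) of the bonds that change, each at the reactant end of the path, at the transition state and at the product end: C4-O1 0.01, 0.30, 0.95; C4-N8 0.96, 0.23, 0.00; C2-O1 1.03, 0.80, 0.01; N8-C2 1.19, 1.45, 2.03.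

C4-N8 joins the isopropyl carbon to the nitrogen, and C2-O1 joins the carboxyl carbon to its hydroxyl oxygen. In the calculation, among the bonds that form or break the one furthest along at the transition state is C4-N8, which breaks, at 76% of its change in bond order; the one least far along is C2-O1, which breaks, at 22%.

Atom by atom, the IAO charge, at B3LYP-D3(BJ)/def2-SVP, in e at the reactant end of the path, the transition state, the product end: C4 0.01, 0.18, 0.12; N8 -0.19, -0.46, -0.29; C2 0.56, 0.51, 0.49; O1 -0.50, -0.48, -0.55.

N8 is the nitrogen of the carbamic acid, placed between its methyl group, the isopropyl carbon and the carboxyl carbon. The computed charges show that at the transition state N8 is more negative than at the reactant end of the path, by 0.27 e, and than at the product end, by 0.17 e.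

C4 is the central carbon of the isopropyl group, bearing two methyl groups and one hydrogen. For this carbon, on the way to the transition state C4 has become more positive by 0.17 e: the largest such shift among the labelled atoms.

Signs left aside, there is more charge on the labelled atoms at the transition state than at the reactant end of the path or at the product end.

Added up over the changing bonds that end at one atom, the Wiberg orders at the reactant end of the path, at the transition state and at the product end come to: N8 (C4-N8 and N8-C2): 2.15, 1.68, 2.03, lowest at the transition state; C4 (C4-O1 and C4-N8): 0.97, 0.53, 0.95, lowest at the transition state.

Of every 100 labelled atoms, in the steps computed for this set as this one was, that have two or more changing bonds and are more negative at the transition state than at either end of the path, the sum of these bonds' orders is lowest at the transition state, by 0.10 or more against both ends, in 95, neither lowest nor highest by that much in 5, and highest in 0; N8 is one of the 95 with the lowest sum at the transition state.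

For the passage of the hydroxyl group from the carboxyl carbon to the isopropyl carbon the calculation gives a barrier in electronic energy above the minimum at the reactant end of the path at ωB97M-V/def2-TZVP//B3LYP-D3(BJ)/def2-SVP in the gas phase that comes to 89.3 kcal/mol.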